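The forecaster thought first of the one saturated carbon in the ring. The two structures are these: `CC(C)C[C:2]1=[CH:9][CH:6]=[CH:1][S:7][C:5]1(C)C>>CC(C)C[C:2](/[CH:9]=[CH:6]\[CH:1]=[S:7])=[C:5](C)C`. C5 is that carbon; it carries two methyl groups and is bound to S7, and C2 bears the isobutyl group. S7-C5 is the one bond drawn as breaking. The step drawn here, read from left to right, is a six-electron ring opening of a 2H-thiopyran, in which the bond from sulfur to the saturated ring carbon breaks, to an open-chain thiocarbonyl compound with a cis middle double bond.

What can be said from the drawing alone? The forecaster reasoned that the tertiary C5 should weaken the carbon-sulfur bond and should help the alkene forming between C2 and C5. The forecaster assumed that the isobutyl group on C2 should add to that help. Against this, the forecaster reasoned that the thiocarbonyl in the product should have a weak pi bond and that the open form should be less stable than the ring. The forecaster judged that the substitution should lower the barrier and that the climb to the open form should raise it. Carbon-sulfur bonds were thought to be long and soft, so the bond should have to stretch before the saddle point. The forecaster argued that the diffuse lone pairs of sulfur should keep bonding alive over a stretched distance. The forecaster concluded that a concerted reorganisation with sulfur-carbon overlap still in place should give a central transition state despite the uphill energy balance.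

Now the tests, one at a time. Does a saddle point separate ring and chain? The calculation has a single imaginary frequency of 215i cm-1, and the path runs in one stage.

How far must the breaking bond stretch to reach it? The optimised structures have an S7-C5 distance of 1.86 Å at the reactant end of the path and an S7-C5 distance of 2.65 Å at the transition state. The forecast of 2.35 Å for S7-C5 proved 0.30 Å too short.

What does all this cost? Before any energy can be weighed, its terms must be fixed: energies are given in electronic energy with zero-point energy at ωB97M-V/def2-TZVP//B3LYP-D3(BJ)/def2-SVP in the gas phase and a barrier is counted from the minimum at the reactant end of the path, unless something else is named. For the open chain, the calculation arrives at a reaction energy that comes to 21.7 kcal/mol between the minima at the two ends of the path, in electronic energy with zero-point energy at ωB97M-V/def2-TZVP//B3LYP-D3(BJ)/def2-SVP in the gas phase. The climb to the saddle point comes out as a 28.4 kcal/mol barrier above the minimum at the reactant end of the path, in electronic energy with zero-point energy at ωB97M-V/def2-TZVP//B3LYP-D3(BJ)/def2-SVP in the gas phase. The blind forecast of 30.0 kcal/mol for the barrier in electronic energy with zero-point energy above the minimum at the reactant end of the path at ωB97M-V/def2-TZVP//B3LYP-D3(BJ)/def2-SVP in the gas phase proved 1.6 kcal/mol too high, which counts as a hit.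

That leaves the question of where on the path the saddle point lies, and it needs two further measures. By bond order is meant the Wiberg bond order in the IAO basis, by charge the IAO charge, at B3LYP-D3(BJ)/def2-SVP. The sulfur end of the breaking bond has a charge of 0.16 e on S7 at the reactant end of the path and a charge of -0.08 e on S7 at the transition state. Its carbon end has a charge of -0.01 e on C5 at the reactant end of the path and a charge of 0.12 e on C5 at the transition state.

And the bonds themselves? The breaking bond appears as S7-C5 with a bond order of 0.27, and S7-C5 has made 74% of its change in bond order. The chain that takes shape around it has S7-C1 with a bond order of 1.55, C5-C2 with a bond order of 1.43 and C9-C6 with a bond order of 1.45. Beside these stand C2-C9 with a bond order of 1.34 and C6-C1 with a bond order of 1.37. The blind forecast that the transition state would be central does not hold: the saddle point is late.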